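How far along its path does the saddle point of the step `CC(=O)[N-:6][N+:9](C)=[CH2:2].C[C:7](C#N)=[CH2:4]>>CC(=O)[N:6]1[N:9](C)[CH2:2][CH2:4][C@:7]1(C)C#N` lie, and where does that place the step among those of its class?

Two bonds have to be made: C2-C4 joins the methylene end of the azomethine imine to the methylene end of the alkene, and N6-C7 joins the negatively charged nitrogen of the azomethine imine to the substituted carbon of the alkene. Two further bonds change as drawn: C2-N9 drops to a single bond, and C4-C7 drops to a single bond. As drawn, from left to right, this step is a 1,3-dipolar cycloaddition of an azomethine imine to an alkene.

The azomethine imine `[CH2:2]=[N+:9](C)[N-:6]C(C)=O` is an open chain of three reacting atoms, C2, N9 and N6, with a formal positive charge on N9 and a formal negative charge on N6. C2 is a methylene carbon: it bears two hydrogens and is doubly bonded to N9. N9 carries a methyl group and stands singly bonded to N6. N6 carries an acetyl group, whose carbonyl carbon is bonded directly to N6 and bears the oxygen and a methyl group of its own.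

The alkene `[CH2:4]=[C:7](C)C#N` supplies two reacting atoms, C4 and C7. C4 is a terminal methylene carbon with two hydrogens. C7 bears two groups beyond its double bond to C4: a methyl group and a cyano group. The two new bonds therefore differ in what stands at their ends: C2-C4 links two methylene carbons, while N6-C7 links the nitrogen bearing the acetyl group to the carbon bearing the methyl and cyano groups.

The product `CC(=O)[N:6]1[N:9](C)[CH2:2][CH2:4][C@:7]1(C)C#N` holds a five-membered ring of two nitrogens and three carbons. Going round it, N6 is bonded to N9, N9 to C2, C2 to C4, C4 to C7, and C7 back to N6. The formal charges of the azomethine imine are gone from this drawing. The acetyl group stays on N6, the methyl group stays on N9, and C7 is drawn as a stereocentre holding its methyl and cyano groups. The transition state of this step has the exo shape.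

At B3LYP-D3(BJ)/def2-SVP in the gas phase: electronic energies, counted from the complex of the two partners; a bond's progress is the share made of its change in Wiberg bond order between the path's two ends. The barrier comes to 6.9 kcal/mol, the reaction energy to -34.7 kcal/mol. At the saddle point C2-C4 measures 2.13 Å (bond order 0.40) and N6-C7 measures 2.43 Å (bond order 0.21). The 120 steps of its class, computed alike, have a median of 31% for how far the two forming bonds have come at the saddle point, and eight of ten lie between 27% and 34%; here it is 30% on the mean: this step lies inside that span. These steps split at their median reaction energy, -37.5 kcal/mol: the more downhill half has its saddle points at a median of 31%, the other half at 32%: in this class the two halves do not part clearly; this step is of the less downhill half. Beside two other classes computed alike, from the most downhill on, each with its median reaction energy and the median of how far the bonds have come at its saddle points: this step's class, 120 steps: -37.5 kcal/mol, 31%; a Claisen-type [3,3]-sigmatropic rearrangement of an allyl vinyl or allyl aryl ether, sulfide or amine, 2,117 steps: -16.3 kcal/mol, 44%; a cheletropic loss of carbon monoxide from a cyclic ketone to a diene, 333 steps: +28.4 kcal/mol, 58%.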